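In the ylide `C/[N+:6]([CH2-:4])=[CH:5]/C#N`, N6 carries a methyl group and a positive charge, C4 is a negatively charged methylene end, and C5 bears a hydrogen and a cyano group. In the alkyne `CC(C)(C)[C:8]#[CH:7]`, C8 carries a tert-butyl group and C7 is the terminal carbon with its hydrogen. The two molecules give `CC(C)(C)[C:8]1=[CH:7][C@H:5](C#N)[N:6](C)[CH2:4]1`. As drawn, from left to right, this step is a 1,3-dipolar cycloaddition of an azomethine ylide to an alkyne. The reacting carbons of the ylide are C4 and C5, with N6 between them. C5-C7 forms between the cyano-bearing carbon and the terminal alkyne carbon. C4-C8 forms between the methylene end and the carbon with the tert-butyl group. The triple bond C7-C8 becomes a double bond, and the carbon-nitrogen double bond of the ylide becomes a single bond. The product has a new five-membered ring of C4, N6, C5, C7 and C8, and the formal charges of the ylide are gone. C5 is now a stereocentre that bears the cyano group, a hydrogen, N6 and C7, while C4 is a ring methylene bonded to C8.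

Electronic energies in the gas phase, barriers from the separated molecules; both levels on geometries from B3LYP-D3(BJ)/def2-SVP. Between B3LYP-D3(BJ)/def2-SVP and B3LYP-D3(BJ)/def2-TZVP this step's barrier moves by +2.8 kcal/mol: from 2.6 kcal/mol to 5.4 kcal/mol. That move has a median of +2.6 kcal/mol in its class (49 steps computed alike) and runs from +2.1 kcal/mol to +3.0 kcal/mol in eight of ten: this step lies inside that span. The barrier at B3LYP-D3(BJ)/def2-TZVP of a next step computed alike is estimated by its barrier at B3LYP-D3(BJ)/def2-SVP with the class's median added, give or take 0.5 kcal/mol: of the steps counted, eight of ten or more bear that out. Taken as it is, this step's barrier at B3LYP-D3(BJ)/def2-SVP misses the one at B3LYP-D3(BJ)/def2-TZVP by 2.8 kcal/mol; adding the median gives 5.2 kcal/mol and leaves 0.2 kcal/mol: within the allowance. This step belongs to the 49 steps counted.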